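Which bonds have to break, and between which labelled atoms, in the step `C[C:6]1=[C:3](c2cccnc2)[CH2:5][C:8](=O)[O:7][CH2:9]1>>C[C:6]([C:3](c1cccnc1)=[CH2:5])=[CH2:9].O=[C:8]=[O:7]`, and what does the calculation give for its barrier? As drawn, from left to right, this step is a retro-hetero-Diels-Alder loss of carbon dioxide from a 3,6-dihydro-2-pyranone to a diene.

C5-C8 and C9-O7 are the two bonds to break. The reactant `C[C:6]1=[C:3](c2cccnc2)[CH2:5][C:8](=O)[O:7][CH2:9]1` is a six-membered ring of C6, C3, C5, C8, O7 and C9, with a carbon-carbon double bond at C3-C6. C8 is the carbonyl carbon of the ester group, bound to O7 and to an oxygen outside the ring. C5 and C9 are methylene carbons: C5 stands between C3 and C8, and C9 between C6 and O7. C6 carries a methyl group. C3 carries a pyridine ring, bound through a carbon that has one ring carbon between it and the nitrogen. In the same step, C5-C3 and C6-C9 each rise to a double bond, C3-C6 drops to a single bond, and O7-C8 rises to a double bond. The products are the diene `[CH2:9]=[C:6](C)[C:3](=[CH2:5])c1cccnc1`, with C5 and C9 as its methylene ends, and carbon dioxide `O=[C:8]=[O:7]`, made up of C8, O7 and the carbonyl oxygen.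

The structures are the gas-phase ones throughout, and a solvent model is laid on them in single-point calculations; the level is B3LYP-D3(BJ)/def2-SVP throughout, and the kind of energy is electronic; the zero of every barrier is the reactant at its lowest located minimum. This step has a barrier of 38.2 kcal/mol in the gas phase and one of 36.5 kcal/mol in a conductor-like polarizable continuum model of acetonitrile: the change of medium shifts the barrier by -1.7 kcal/mol. Taking the 493 counted steps of the class together, the median of the shifts is -2.4 kcal/mol, and -4.2 kcal/mol to -0.8 kcal/mol is the span of eight in ten; this step belongs to those counted and lies within that span. As for a further step of this class, take 2.4 kcal/mol off its barrier in the gas phase to estimate the one in the conductor-like model of acetonitrile, plus or minus 1.8 kcal/mol, the farthest that the span runs from its median; such a margin leaves the continuum model's own error aside; at 1.8 kcal/mol the margin is over half of the median's 2.4 kcal/mol: the rule says which way the barrier shifts rather than how far. For the step at hand, 38.2 kcal/mol less 2.4 kcal/mol gives 35.8 kcal/mol, and the calculation in the conductor-like model of acetonitrile has 36.5 kcal/mol, and that leaves 0.7 kcal/mol, inside the margin; with nothing taken off the gap would be 1.7 kcal/mol.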